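Let us put both molecules on the board and read them as drawn. The dipole is `Cl[C:7]#[N+:4][O-:1]`: a chain of three reacting atoms, with a chlorine on C7, the formally positive N4 in the middle and the formally negative O1 at the other end. Its partner is `O=C1CCC[C:8](Cl)=[CH:5]1`, a six-membered ring holding a carbonyl group and one double bond, C8-C5. C5 sits next to the carbonyl carbon and bears a hydrogen. C8 bears a chlorine and a ring methylene group.

The dipole can lie across that double bond in two ways. On path 2, C7-C8 forms and O1-C5 forms, giving `O=C1CCC[C@:8]2(Cl)[C:7](Cl)=[N:4][O:1][C@H:5]12`. On path 1, C7-C5 forms and O1-C8 forms, giving `O=C1CCC[C@]2(Cl)ON=C(Cl)[C@H]12`. Either way the reacting atoms form a ring of five atoms at the transition state, and the new ring is fused to the old one.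

What would one say from the drawings alone? The forecaster reasoned that the chlorine on C7 should leave that carbon with weak nucleophilic character, while O1 would remain the nucleophilic end. It thought that the electronic pull of C7 toward C8 on path 2 would therefore be weak. The forecaster argued that bringing the chlorinated C7 up to a carbon already carrying a chlorine and a ring arm should cost energy. Path 1, it reasoned, would put the small oxygen on the substituted carbon and C7 on the carbon with only a hydrogen. The forecaster expected that path 1 would have the lower barrier.

Now we walk each path to its saddle point. The optimised structure shows lengths of 2.21 Å for C7-C8 and 2.35 Å for O1-C5 at the transition state of path 2. Turning the dipole round, we find lengths of 2.23 Å for C7-C5 and 2.38 Å for O1-C8 at the transition state of path 1. As for the place on the path, the transition state is early in both paths.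

For the energies we fix our convention once: the level is ωB97M-V/def2-TZVP//B3LYP-D3(BJ)/def2-SVP in the gas phase and the energies are given in electronic energy, unless something else is named; a barrier is counted from the separated molecules. On the question of which way round, the blind forecast that path 1 would have the lower barrier holds: the barrier in electronic energy above the separated molecules at ωB97M-V/def2-TZVP//B3LYP-D3(BJ)/def2-SVP in the gas phase on path 1, 8.2 kcal/mol, is lower than that on path 2, 13.0 kcal/mol. In the calculation, the barrier in electronic energy above the separated molecules at ωB97M-V/def2-TZVP//B3LYP-D3(BJ)/def2-SVP in the gas phase of path 2 lies 4.8 kcal/mol above that of path 1. The blind forecast of 2.5 kcal/mol for the gap by which path 1 would lie below the other, both barriers taken in electronic energy above the separated molecules at ωB97M-V/def2-TZVP//B3LYP-D3(BJ)/def2-SVP in the gas phase, came out 2.3 kcal/mol too small. Among these two orientations, path 1 is favoured over path 2, of the paths computed.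

We also look beyond the saddle points, to the products: the reaction energy in electronic energy between the separate, relaxed molecules of the two sides at ωB97M-V/def2-TZVP//B3LYP-D3(BJ)/def2-SVP in the gas phase on path 2, -50.6 kcal/mol, is higher than that on path 1, -57.3 kcal/mol.

What sets the two transition states apart? We look at the charges on the ends of the dipole, and by bond order is meant the Wiberg bond order in the IAO basis, by charge the IAO charge, at B3LYP-D3(BJ)/def2-SVP. At the carbon end, the charge on C7 at the transition state of path 1, -0.04 e, and that at the transition state of path 2, -0.06 e, are about the same. At the oxygen end, the charge on O1 at the transition state of path 2, -0.27 e, is more positive than that at the transition state of path 1, -0.32 e. How does the charge on O1 go with the barrier in this pair?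

In this pair the lower barrier in electronic energy above the separated molecules at ωB97M-V/def2-TZVP//B3LYP-D3(BJ)/def2-SVP in the gas phase goes with the more negative charge on O1 at the transition state.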